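`C1CC1[NH2+:8][BH3-:3].C1CC1[N:4]=[CH2:5]>>C1CC1[NH:8][BH2:3].C1CC1[NH:4][CH3:5]`

`COC[NH2+:8][BH3-:3].C1CC1[N:4]=[CH2:5]>>COC[NH:8][BH2:3].C1CC1[NH:4][CH3:5]`

Each of the two reactions drawn here, read from left to right, is a transfer of two hydrogens from an amine borane to an imine.

The cyclopropyl member and the methoxymethyl member share one imine: its N4 carries a cyclopropyl group, and its C5 is a methylene end, double-bonded to N4. They also share the reacting core of the amine borane. N8 bears two hydrogens, one of them H8, and a formal positive charge; B3, bonded to N8, bears three hydrogens, one of them H3, and a formal negative charge. In both reactions two bonds form, H8-N4 and H3-C5, and two break, H8-N8 and B3-H3, while C5-N4 drops to a single bond. One group differs, and it stands directly on N8, an atom that loses a bond. In the cyclopropyl member, N8 is bonded to one ring carbon of a cyclopropyl group. That ring has three carbon atoms. In the methoxymethyl member, N8 is bonded to a methylene carbon that also carries an oxygen, and this oxygen bears a methyl group. Each reaction gives two neutral products. One is common to both: a secondary amine in which N4 carries the former H8, the cyclopropyl group and a methyl group, whose carbon is C5, now bearing the former H3. The other is an aminoborane, in which N8 keeps the varied group and one hydrogen, and B3 keeps two hydrogens.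

A gap is called only where it is larger than 1.0 kcal/mol; all barriers here come from one level, B3LYP-D3(BJ)/def2-SVP, in the gas phase; the geometries come from B3LYP-D3(BJ)/def2-SVP for both kinds of energy, the harmonic frequencies from the same level; either member's barrier starts from the separated molecules; 298.15 K and 1 atm, ideal gas, are the conditions of the free energies; from two separated molecules a barrier in free energy also counts the free motion that is lost when the two move as one at the saddle point, which the electronic energy leaves out.

The barriers in electronic energy are 5.6 kcal/mol for the cyclopropyl member and 7.5 kcal/mol for the methoxymethyl member; the cyclopropyl member's is the lower by 1.9 kcal/mol.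

In free energy, the cyclopropyl member has a barrier of 15.5 kcal/mol and the methoxymethyl member one of 19.3 kcal/mol: the cyclopropyl member has the lower barrier, by 3.8 kcal/mol.

Going from electronic energy to free energy, the barrier of the cyclopropyl member moves by +9.9 kcal/mol, that of the methoxymethyl member by +11.8 kcal/mol; the gap, the methoxymethyl member's barrier less the cyclopropyl member's, goes from +1.9 kcal/mol to +3.8 kcal/mol: a move of 1.9 kcal/mol.

Taking the counted pairs of the class together, 77 pairs of 79 reactions, by size, the median move is 10.5 kcal/mol for a barrier and 0.6 kcal/mol for a gap, and eight gaps of ten move by 1.1 kcal/mol or less; among the 45 pairs with a called gap in electronic energy the order is the same in free energy for 33, the other way round for none and too close to call for 12; the count takes in this pair too.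

For a further pair of this class, take the gap in electronic energy as the estimate of the gap in free energy, usually to within 1.1 kcal/mol; against a gap's 0.6 kcal/mol, a barrier's own median move is 10.5 kcal/mol: twice as much or more; the 1.1 kcal/mol comes from the spread of the gaps' moves and says nothing of the error of the harmonic treatment.

With 1.9 kcal/mol, the move of this pair's gap lies beyond the allowance of 1.1 kcal/mol; the cyclopropyl member has the lower barrier in electronic energy and in free energy alike: the order holds.

How often such an estimate holds was counted on some computed cases of the class; for further cases it may hold less often.

Outside that comparison, on the same geometries, the more reliable ωB97M-V/def2-TZVP gives electronic barriers of 13.2 kcal/mol for the cyclopropyl member and 15.8 kcal/mol for the methoxymethyl member.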